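The forecaster could see the drawn structures, the bonds that change and the setting of the calculation; it could see no energy, no length and no bond order. The reactant is `C[C:1](O)([CH:8]=O)[C:6](C)(C)[CH3:3]`. Its carbon C1 carries a methyl group, a hydroxyl group, the formyl carbon C8 and the quaternary carbon C6, and C6 carries three methyl groups, one of which is C3. The products are `C[C:1](O)=[C:6](C)C` and `O=[CH:8][CH3:3]`. Setting the two sides next to each other shows what has to change. C1-C8 breaks. C6-C3 breaks. C3-C8 forms, so the methyl carbon stands on the formyl carbon in the aldehyde product. C1-C6 rises to a double bond in the enol product. The reacting atoms C1, C6, C3 and C8 form a ring of four atoms at the transition state.

From these structures the forecaster reasoned that a methyl group must be handed over within a small ring of carbon atoms. It reasoned that the orbitals would be poorly aligned for such an alkyl shift, and that no lone pair and no hydrogen could bridge the gap. The hydroxyl group on C1 was expected to give some help to the developing double bond. The two methyl groups that stay on C6 should, in the forecaster's view, support positive character there. The forecaster judged the formyl carbon a reasonable acceptor for the methyl group, but it reasoned that three partial carbon-carbon bonds would have to be balanced at once. A high barrier was therefore expected. The forecaster thought that breaking and making would be coupled in the tight ring. The forming bond should thus come out somewhat longer than the breaking bond to the methyl carbon. The forecaster assumed a reaction energy close to zero, so it expected a central transition state.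

The saddle point and the energies are the RGD1 data set's: electronic energies at B3LYP-D3/TZVP in the gas phase, each side as the set optimised it, each molecule on its own. The set assigned the saddle point to this reaction with a trained classifier and reports no path followed from it at a DFT level. Bond orders (Wiberg, IAO basis) and IAO charges are ours, at B3LYP-D3(BJ)/def2-SVP on the set's geometries.

The geometry of the four-atom ring comes next, bond by bond. For the new bond to the methyl carbon the optimised saddle point has C3-C8 at 1.92 Å at the transition state, with a C3-C8 bond order of 0.56. On this distance: the forecast of 2.15 Å for C3-C8 was 0.23 Å too long. The bond that releases the methyl carbon from C6 appears as C6-C3 at 2.32 Å, with a C6-C3 bond order of 0.30. The forecast of 2.10 Å for C6-C3 was 0.22 Å too short. The third bond of the ring ties the formyl carbon to C1, and here C1-C8 at the transition state, 1.60 Å, is shorter than C6-C3, 2.32 Å. The bond orders of the same pair read alike: the bond order of C1-C8 at the transition state, 0.80, is larger than that of C6-C3, 0.30. The fourth side of the ring shows a C1-C6 bond order of 1.02 at the transition state.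

These bond orders can be set against their values in the reactant and in the products. As shares of change, C3-C8 has made 55% of its change in bond order at the transition state, C6-C3 has made 70% of its change in bond order, and C1-C8 has made 16% of its change in bond order. Two facts on the pairs belong here: C3-C8 is further along than C1-C8 at the transition state, and at the transition state, C6-C3 is further along than C1-C8. Over the whole ring, on average the three forming and breaking bonds stand at 47% of their change in bond order at the transition state. As to where the saddle point stands between the two sides, the blind forecast that the transition state would be central holds: the transition state is central.

The energies remain. Between the two sides the calculation finds a reaction energy that comes to 17.5 kcal/mol. At this level, with the products taken separately, the reaction is more uphill than the forecaster assumed. For the back reaction there is a reverse barrier of 56.4 kcal/mol above the separate products. In the forward direction the saddle point gives a barrier above the reactant that comes to 73.9 kcal/mol. For this height, the blind forecast of 72.0 kcal/mol for the barrier was 1.9 kcal/mol too low, which counts as a hit.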